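In `C[C:5]#[N+:4][O-:7].C/[CH:9]=[N:3]/c1ccccc1>>C[C:5]1=[N:4][O:7][C@H:9](C)[N:3]1c1ccccc1` you have to make two bonds, C5-N3 and O7-C9, and no bond has to break outright. As drawn, from left to right, this step is a 1,3-dipolar cycloaddition of a nitrile oxide to an imine.

What is the molecule on the left? It is the nitrile oxide: a methyl group on C5, a triple bond from C5 to N4, and O7 singly bound to N4. N4 carries a formal positive charge and O7 a formal negative one. And the molecule beside it? That is the imine: C9 carries a methyl group and a hydrogen and is double-bonded to N3, and N3 carries a phenyl group. Across that double bond, the methyl group and the phenyl group are drawn on opposite sides.

Which atoms take part? Three come from the nitrile oxide, C5, N4 and O7, and two come from the imine, C9 and N3. Neither methyl group and not the phenyl group has a bond on the list of changes. Where do the new bonds go? C5 of the nitrile oxide meets N3 of the imine, and C5-N3 forms. O7, at the other end of the nitrile oxide, meets C9, and O7-C9 forms. What happens to the old multiple bonds? C5-N4 drops to a double bond, and N3-C9 drops to a single bond. And N4-O7? You see it drawn as a single bond on both sides of the arrow. At the saddle point the five reacting atoms form a ring.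

What is new in the product? It has a ring closed by C5-N3 and O7-C9, and the formal charges on N4 and O7 are gone. C9 now bears O7, N3, a methyl group and a hydrogen, and it is a stereocentre, drawn in one configuration.

B3LYP-D3(BJ)/def2-SVP for energies, geometries and harmonic frequencies alike, ideal gases at 298.15 K and 1 atm each; in this class two molecules meet at the saddle point, and barriers count from the separated molecules. Added here are the changes in zero-point energy and thermal enthalpy and the entropy term, which is minus the temperature times the change in entropy. This reaction's barrier: 5.5 kcal/mol in electronic energy, 18.7 kcal/mol in free energy; the correction is +13.2 kcal/mol. By itself the entropy term is +12.7 kcal/mol: two molecules that moved freely are one unit at the saddle point, and that motion is now vibration. Over 57 counted reactions of the class: a median of +13.4 kcal/mol, +11.7 kcal/mol to +14.5 kcal/mol for four in five; here it lies inside that range. Adding 13.4 kcal/mol to the electronic barrier of each of these reactions gave the one in free energy to within 1.7 kcal/mol in at least four cases in five: the margin to keep. For this reaction the sum is 18.9 kcal/mol, the computed barrier 18.7 kcal/mol: a gap of 0.2 kcal/mol, inside the margin.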